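The forecaster thought of a diene the moment the two structures came up. The step as drawn: `FC(F)(F)/[C:6](=[CH:5]/[C:1](F)=[CH2:7])[CH3:9]>>FC(F)(F)[C:6](/[CH:5]=[C:1](/F)[CH3:7])=[CH2:9]`. As drawn, from left to right, this step is a [1,5]-sigmatropic hydrogen shift.

Reading the left side atom by atom, for later me. C9 is a methyl carbon on C6, and H9 is one of its hydrogens. C6 also carries the trifluoromethyl group and is double-bonded to C5. C5 has a single bond to C1, C1 carries the fluorine, and C1 is double-bonded to the methylene end C7. That makes a chain of five carbons, C9, C6, C5, C1, C7, with H9 starting at one end of it.

On the right side the former H9 sits on C7, which is now a methyl carbon on C1, and C9 is now the methylene end on C6. C9 goes from three hydrogens to two, C7 from two to three, and C5 keeps its one. The trifluoromethyl group stays on C6 and the fluorine stays on C1. The two sides are different molecules, then: on the left the methyl carbon shares C6 with the trifluoromethyl group, and on the right it shares C1 with the fluorine.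

In the drawing, the H9-C7 bond forms and the H9-C9 bond breaks. C9-C6 rises to a double bond, and so does C5-C1. C6-C5 drops to a single bond, and so does C1-C7.

The forecaster reasoned that all of this would happen in one move, with the double bonds sliding one position along the chain. It pictured a single cyclic transition structure with the hydrogen bridging C9 and C7. The forecaster thought that the chain would have to curl into a bowl to bring those two carbons within reach. It judged that the trifluoromethyl group and the fluorine would take no direct part in the bonding change. The forecaster assumed that they would add little to the barrier, and it reasoned that the height would come from the long distance the hydrogen would have to span.

For the position of the transition state, the forecaster argued that the two ends should lie close in energy, since each is a diene with one methyl and one terminal methylene. It concluded that the transition state should sit near the middle of the path. It pictured H9 roughly equidistant from C9 and C7, with both partial bonds stretched past a normal carbon-hydrogen bond but short of a broken contact.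

Now the calculation, starting with the energy. Here the level is ωB97M-V/def2-TZVP//B3LYP-D3(BJ)/def2-SVP in the gas phase, energies are told in electronic energy and a barrier is measured from the minimum at the reactant end of the path, save where something else is named. For this step the calculation has a barrier of 38.8 kcal/mol above the minimum at the reactant end of the path, in electronic energy at ωB97M-V/def2-TZVP//B3LYP-D3(BJ)/def2-SVP in the gas phase. The blind forecast of 37.0 kcal/mol for the barrier in electronic energy above the minimum at the reactant end of the path at ωB97M-V/def2-TZVP//B3LYP-D3(BJ)/def2-SVP in the gas phase came out 1.8 kcal/mol too low, which counts as a hit. Across the whole step comes a reaction energy that comes to -0.7 kcal/mol between the minima at the two ends of the path, in electronic energy at ωB97M-V/def2-TZVP//B3LYP-D3(BJ)/def2-SVP in the gas phase.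

Where is the hydrogen at the top of the climb? The reactant has H9-C9 measuring 1.10 Å at the reactant end of the path. The optimised saddle structure has H9-C9 measuring 1.44 Å at the transition state. The forecast of 1.42 Å for H9-C9 came out 0.02 Å too short, which counts as a hit. On the receiving side, the product has H9-C7 measuring 1.10 Å at the product end of the path. The saddle structure has H9-C7 measuring 1.43 Å at the transition state. The forecast of 1.43 Å for H9-C7 came out exactly right, which counts as a hit.

Next, the electronic side of things: charges are IAO charges and bond orders are Wiberg bond orders in the IAO basis, at B3LYP-D3(BJ)/def2-SVP. For the travelling atom, the reactant has H9 with a charge of 0.15 e at the reactant end of the path, and the transition state has H9 with a charge of 0.16 e at the transition state. At the carbon it leaves, the reactant has C9 with a charge of -0.40 e at the reactant end of the path, and the transition state has C9 with a charge of -0.36 e at the transition state. At the carbon it reaches, the reactant has C7 with a charge of -0.34 e at the reactant end of the path, and the transition state has C7 with a charge of -0.38 e at the transition state.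

The bonds at the saddle point come last. The two bonds to hydrogen stand at H9-C7 with a bond order of 0.47 and H9-C9 with a bond order of 0.45. Along the chain the structure has C9-C6 with a bond order of 1.36 and C5-C1 with a bond order of 1.40. The other two are C6-C5 with a bond order of 1.44 and C1-C7 with a bond order of 1.35. H9-C7 has covered 49% of the way to its product bond order, and H9-C9 has covered 52% of the way to its product bond order. The two forming and breaking bonds have made 51% of their change in bond order on average. The blind forecast that the transition state would be central holds: this is a central transition state.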